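`CO[C:1](=[CH2:6])[CH-:4][N+:7]#[C:3]COC(C)=O`

What can be said before any energy is brought in? C1 carries a methoxy group and is double-bonded to C6, a methylene end. Beside C1 stands C4, a carbon with one hydrogen and a formal negative charge, and C4 is bonded to N7, which has a formal positive charge and a triple bond to C3. C3 carries a methylene group, and an oxygen links that methylene to an acetyl group. So C3 and C6, the two atoms that must meet, each have one of these groups close by: the acetate-bearing methylene on C3, the methoxy group on the neighbouring C1.

As drawn, the step is `CO[C:1](=[CH2:6])[CH-:4][N+:7]#[C:3]COC(C)=O>>CO[C:1]1=[CH:4][N:7]=[C:3](COC(C)=O)[CH2:6]1`.

As drawn, from left to right, this step is a 1,5-electrocyclisation of a C-vinyl nitrile ylide.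

The drawing demands one new bond: C3-C6 forms and closes the ring. C1-C6 drops to a single bond, C3-N7 drops to a double bond, and C4-C1 rises to a double bond. The product holds a five-membered ring with one nitrogen in it.

The saddle point and the minima on both sides were optimised at B3LYP-D3(BJ)/def2-SVP, and every other level here is a single point on those geometries. A sceptic has two things to ask. How high is the barrier to this ring closure? And how much of that number depends on the level that delivers it?

The setting, unless another is named: electronic energy, B3LYP-D3(BJ)/def2-SVP, the gas phase, with a barrier measured from the reactant at its lowest located minimum.

Take the second question first, one single point at a time. From B3LYP-D3(BJ)/def2-SVP to M06-2X/6-311+G(d,p)//B3LYP-D3(BJ)/def2-SVP the barrier, counted from the reactant at its lowest located minimum, moves by 0.0 kcal/mol: the two values count as about the same; both barriers are in electronic energy in the gas phase. Now the remaining single point: from B3LYP-D3(BJ)/def2-SVP to ωB97X-D/def2-TZVP//B3LYP-D3(BJ)/def2-SVP the barrier, counted from the reactant at its lowest located minimum, moves by 0.9 kcal/mol: the two values count as about the same; both barriers are in electronic energy in the gas phase.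

What, then, are the barriers themselves? One set of structures, the saddle point and the minima on both sides as optimised at B3LYP-D3(BJ)/def2-SVP, gives a barrier in electronic energy above the reactant at its lowest located minimum in the gas phase of 14.2 kcal/mol at B3LYP-D3(BJ)/def2-SVP, 14.2 kcal/mol at M06-2X/6-311+G(d,p) and 13.3 kcal/mol at ωB97X-D/def2-TZVP.

One more thing has to be known: what energy separates the reactant from the product? The optimised structures come with a reaction energy of -37.8 kcal/mol at B3LYP-D3(BJ)/def2-SVP in the gas phase, in electronic energy, between the reactant and the product, each at its lowest located minimum. The next single point brings a reaction energy of -44.2 kcal/mol at M06-2X/6-311+G(d,p)//B3LYP-D3(BJ)/def2-SVP in the gas phase, in electronic energy, between the reactant and the product, each at its lowest located minimum. The remaining one brings a reaction energy of -44.9 kcal/mol at ωB97X-D/def2-TZVP//B3LYP-D3(BJ)/def2-SVP in the gas phase, in electronic energy, between the reactant and the product, each at its lowest located minimum.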